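`Fc1ccc([C:7]#[N+:9][O-:6])cc1.CC(=O)[C:8]#[CH:5]`

Study notes, for future me. Bonds to make: C7-C8 and O6-C5, in `Fc1ccc([C:7]#[N+:9][O-:6])cc1.CC(=O)[C:8]#[CH:5]>>CC(=O)[c:8]1[c:7](-c2ccc(F)cc2)[n:9][o:6][cH:5]1`. No bond has to be broken outright, as every bond between the reacting atoms on the left is still there on the right.

Take the two molecules one at a time. In `Fc1ccc([C:7]#[N+:9][O-:6])cc1`, C7 carries the fluorophenyl ring and is drawn triple-bonded to N9. N9 has a formal plus charge and a single bond to O6, which has a formal minus charge. In `CC(=O)[C:8]#[CH:5]`, C8 and C5 are joined by a triple bond; C8 bears the acetyl group and C5 bears a hydrogen.

Each of the four end atoms takes one new partner: C7 gets C8, and O6 gets C5. The new ring runs O6, N9, C7, C8, C5 and back to O6. On the right, C7-N9 and C8-C5 are drawn as ring bonds, and the formal charges on N9 and O6 are gone. The acetyl group sits on C8, next to C7 with its fluorophenyl ring. C5 keeps its hydrogen and is bonded to O6. The fluorine stays on its ring and the acetyl group stays whole.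

The step drawn here, read from left to right, is a 1,3-dipolar cycloaddition of a nitrile oxide to an alkyne.

Three things are open: the place of the transition state on the path, its height, and how far the two forming bonds have come there.

Ground rules for the numbers: unless something else is named, an energy here is an electronic energy at B3LYP-D3(BJ)/def2-SVP in the gas phase and a barrier is counted from the complex of the two partners. Also, by bond order is meant the Wiberg bond order in the IAO basis. The path has a single stage.

Where on the path does the transition state lie? The transition state is reached at 28% of the stretch of the path in which the bonds change. The atoms to look at there are C7 with C8 and O6 with C5: once 28% of the stretch of the path in which the bonds change lies behind, the electronic energy at B3LYP-D3(BJ)/def2-SVP in the gas phase has come to 13.7 kcal/mol above the complex of the two partners; C7-C8 measures 2.31 Å (bond order 0.22), O6-C5 measures 2.14 Å (0.27).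

How high is the climb? The calculation gives a barrier of 13.7 kcal/mol at B3LYP-D3(BJ)/def2-SVP in the gas phase, in electronic energy, above the complex of the two partners, and beside it a barrier of 15.4 kcal/mol at ωB97M-V/def2-TZVP//B3LYP-D3(BJ)/def2-SVP in the gas phase, in electronic energy, above the complex of the two partners.

How far have the two forming bonds come at the transition state? The two forming bonds have made 20% of their change in bond order at the transition state, on average: by that measure (under 40% early, over 60% late) it is early; where it lies on the way, in per cent of the stretch, is another measure.

Now look again at C7-C8 and O6-C5: once 99% of the stretch of the path in which the bonds change lies behind, the electronic energy at B3LYP-D3(BJ)/def2-SVP in the gas phase has come to 61.3 kcal/mol below the complex of the two partners; C7-C8 measures 1.50 Å (bond order 1.15), O6-C5 measures 1.38 Å (1.12).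

At 99% of that stretch the path is not yet at its end: the energy there lies 12.6 kcal/mol above the minimum at the product end of the path. The calculation finds a reaction energy of -73.9 kcal/mol at B3LYP-D3(BJ)/def2-SVP in the gas phase, in electronic energy, between the minima at the two ends of the path.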